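What sits on the reacting atoms, and what can be said from the drawing alone? The allyl member serves as the drawn example: `C=CC[N:4]=[N+:5]=[N-:7].C[C:9]#[CH:1]>>C=CC[n:4]1[n:5][n:7][cH:1][c:9]1C`. The alkyne partner is the same in all four members, `[CH:1]#[C:9]C`, with a methyl group on C9 and a hydrogen on C1. On the azide side, N4 carries the group that varies, while N5 and N7 carry no group at all. Two bonds form, N4-C9 and N7-C1, and the reacting atoms make a ring of five at the transition state. So the varied group stands directly on a reacting atom, and that atom must bond to the carbon with the methyl group.

The four groups sort into two pairs as drawn. In the 3-nitrophenyl and 3-cyanophenyl members, N4 is bonded directly to a benzene ring, and the nitro or cyano group stands meta to N4. In the allyl and isopropyl members, N4 is bonded to a saturated carbon. That carbon is a methylene leading on to a carbon-carbon double bond in the allyl member, and a carbon with two methyl groups in the isopropyl member.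

What has to be known to rank these four? The drawing holds no energy, so the first thing to hear is what a forecaster would make of it. The forecaster reasoned that electrons would flow from propyne toward the azide, and that a better acceptor azide should have a lower barrier. It argued that an aryl group on N4 would pull electron density from the azide. It also thought that withdrawing groups on the ring should deepen this effect from the meta position. The forecaster judged that the nitro group would be the stronger acceptor, so the 3-nitrophenyl member should have the lowest barrier, with the 3-cyanophenyl member close behind. The forecaster thought that the two members without conjugation would be poorer acceptors and would lie above the aryl pair. It reasoned that the slender allyl group would be slightly withdrawing, while the isopropyl group should donate through its two methyl groups. The forecaster expected that the branching next to N4 would add a cost on approach to C9, so the isopropyl member should have the highest barrier.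

That claim needs numbers, and numbers need a convention. The level is ωB97M-V/def2-TZVP//B3LYP-D3(BJ)/def2-SVP in the gas phase, the energies are given in electronic energy and a barrier is counted from the separated molecules, unless something else is named. As to the barriers themselves, the blind forecast that the barriers would rise in the order the 3-nitrophenyl member, the 3-cyanophenyl member, the allyl member and the isopropyl member stays open: the calculation does not settle it: in rising order of the barrier in electronic energy above the separated molecules at ωB97M-V/def2-TZVP//B3LYP-D3(BJ)/def2-SVP in the gas phase: the 3-nitrophenyl member, 19.6 kcal/mol, and the 3-cyanophenyl member, 19.8 kcal/mol, and the allyl member, 19.8 kcal/mol, and the isopropyl member, 20.6 kcal/mol, about the same. How wide is the whole spread? The calculation leaves a range of 1.0 kcal/mol between the lowest and the highest value of the barrier in electronic energy above the separated molecules at ωB97M-V/def2-TZVP//B3LYP-D3(BJ)/def2-SVP in the gas phase in the series.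

Which other quantity differs from member to member? The first candidate is the energy of the whole step. The calculation has a reaction energy for the allyl member of -74.9 kcal/mol in electronic energy between the separate, relaxed molecules of the two sides at ωB97M-V/def2-TZVP//B3LYP-D3(BJ)/def2-SVP in the gas phase. Next stands a reaction energy for the 3-nitrophenyl member of -70.4 kcal/mol in electronic energy between the separate, relaxed molecules of the two sides at ωB97M-V/def2-TZVP//B3LYP-D3(BJ)/def2-SVP in the gas phase. Then comes a reaction energy for the 3-cyanophenyl member of -70.1 kcal/mol in electronic energy between the separate, relaxed molecules of the two sides at ωB97M-V/def2-TZVP//B3LYP-D3(BJ)/def2-SVP in the gas phase. The last of the four is a reaction energy for the isopropyl member of -73.9 kcal/mol in electronic energy between the separate, relaxed molecules of the two sides at ωB97M-V/def2-TZVP//B3LYP-D3(BJ)/def2-SVP in the gas phase.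

The next question concerns the bonds at the saddle point, and it needs one definition: bond orders are Wiberg bond orders in the IAO basis, at B3LYP-D3(BJ)/def2-SVP. Where on the path does the saddle point stand? The transition state is early in all four members. A sceptic asks for the figures behind that statement. On average the two forming bonds stand at 22% of their change in bond order at the transition state of the allyl member, and on average the two forming bonds stand at 23% of their change in bond order at the transition state of the 3-nitrophenyl member. On average the two forming bonds stand at 22% of their change in bond order at the transition state of the 3-cyanophenyl member, and on average the two forming bonds stand at 22% of their change in bond order at the transition state of the isopropyl member.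

An average over two bonds can conceal what each bond does, so each needs its own measure. Take the bond to the substituted nitrogen: in rising order of the length of N4-C9 at the transition state: the allyl member, 2.22 Å, and the isopropyl member, 2.22 Å, about the same; the 3-cyanophenyl member, 2.31 Å, and the 3-nitrophenyl member, 2.33 Å, about the same. Now the bond at the other end of the azide: in rising order of the length of N7-C1 at the transition state: the 3-nitrophenyl member, 2.05 Å, and the 3-cyanophenyl member, 2.06 Å, about the same; the allyl member, 2.15 Å, and the isopropyl member, 2.15 Å, about the same. What do the two look like inside one member? N4-C9 at the transition state of the allyl member, 2.22 Å, is longer than N7-C1, 2.15 Å, and at the transition state of the allyl member, N7-C1 and N4-C9 are about equally far along. The other member with a saturated carbon on N4 deserves the same check: at the transition state of the isopropyl member, N7-C1 and N4-C9 are about equally far along. For an aryl member the lengths can be set side by side in the same way: N7-C1 at the transition state of the 3-nitrophenyl member, 2.05 Å, is shorter than N4-C9, 2.33 Å. One question remains, and a single number per member can answer it: how evenly do the bonds change? In rising order of the synchronicity at the transition state: the 3-nitrophenyl member, 0.81, and the 3-cyanophenyl member, 0.83, about the same; the allyl member, 0.93, and the isopropyl member, 0.94, about the same.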